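Question: how high is the barrier for the addition of `CC(C)=CC#N` to `O=c1cccco1`, and what does that number depend on?

In `O=c1o[cH:3][cH:7][cH:8][cH:2]1` the four ring carbons C3, C7, C8 and C2 stand in a row; C3 is bonded to the ring oxygen and C2 to the carbonyl carbon. In `C[C:4](C)=[CH:9]C#N` C4 carries two methyl groups and C9 carries the cyano group. C2-C4 forms and C3-C9 forms, which closes a new six-membered ring bridged by the lactone unit in `C[C:4]1(C)[C@@H:2]2[CH:8]=[CH:7][C@@H:3](OC2=O)[C@@H:9]1C#N`. In the drawn product C8-C7 rises to a double bond, and C3-C7, C2-C8 and C4-C9 drop to single bonds.

The forecaster reasoned that the lactone ring would give up its delocalization and its flat shape. It thought that the quaternary carbon made next to the bridgehead would add repulsion, so the barrier should exceed that of an open-chain diene. The forecaster expected the exchange of two pi bonds for two sigma bonds to release energy, but it thought that the same costs would eat into this gain.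

The convention comes before any energy: unless something else is named, an energy here is an electronic energy at ωB97M-V/def2-TZVP on geometries from B3LYP-D3(BJ)/def2-SVP in the gas phase, and a barrier is counted from the separated molecules. The calculation gives a 22.5 kcal/mol barrier in electronic energy above the separated molecules at ωB97M-V/def2-TZVP//B3LYP-D3(BJ)/def2-SVP in the gas phase. On the height of the climb, the blind forecast of 29.0 kcal/mol for the barrier in electronic energy above the separated molecules at ωB97M-V/def2-TZVP//B3LYP-D3(BJ)/def2-SVP in the gas phase came out 6.5 kcal/mol too high. For the whole step the calculation gives a reaction energy of -24.2 kcal/mol in electronic energy between the separate, relaxed molecules of the two sides at ωB97M-V/def2-TZVP//B3LYP-D3(BJ)/def2-SVP in the gas phase. On this quantity, the blind forecast of -18.0 kcal/mol for the reaction energy in electronic energy between the separate, relaxed molecules of the two sides at ωB97M-V/def2-TZVP//B3LYP-D3(BJ)/def2-SVP in the gas phase came out 6.2 kcal/mol too high.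

Now the kind of energy. According to the calculation, going from electronic energy to electronic energy with zero-point energy raises the barrier by 1.6 kcal/mol. Next, going from electronic energy to enthalpy moves the barrier by 0.7 kcal/mol, which counts as about the same. The free energy of activation is the free energy of the transition state minus that of the chosen starting point, at a stated temperature and standard state. With the harmonic treatment the calculation gives a 38.1 kcal/mol barrier in free energy (harmonic, 1 atm) above the separated molecules at ωB97M-V/def2-TZVP//B3LYP-D3(BJ)/def2-SVP in the gas phase. Changing the standard state gives a 36.2 kcal/mol barrier in free energy (harmonic, 1 M) above the separated molecules at ωB97M-V/def2-TZVP//B3LYP-D3(BJ)/def2-SVP in the gas phase. With the other treatment of the low modes the calculation gives a 36.5 kcal/mol barrier in free energy (low modes after Grimme, 1 M) above the separated molecules at ωB97M-V/def2-TZVP//B3LYP-D3(BJ)/def2-SVP in the gas phase.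

Finally the starting point of the count. The two partners can form a complex, and from there the calculation gives a 31.2 kcal/mol barrier in electronic energy above the complex of the two partners at ωB97M-V/def2-TZVP//B3LYP-D3(BJ)/def2-SVP in the gas phase. For the free energy from this zero it gives a 34.5 kcal/mol barrier in free energy (harmonic, 1 M) above the complex of the two partners at ωB97M-V/def2-TZVP//B3LYP-D3(BJ)/def2-SVP in the gas phase.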